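`COC(=O)O[C:4]1=[CH:2][CH:9]=[CH:8][C@H:3]1[SiH3:5]>>COC(=O)O[C@:4]1([SiH3:5])[CH:2]=[CH:9][CH:8]=[CH:3]1`

`CO[C:4]1=[CH:2][CH:9]=[CH:8][C@@H:3]1[SiH3:5]>>CO[C@@:4]1([SiH3:5])[CH:2]=[CH:9][CH:8]=[CH:3]1`

The two reactions drawn here belong to one class: read from left to right, each is a [1,5]-sigmatropic shift of a silyl group around a cyclopentadiene ring.

What stays the same in both reactions is the skeleton: a five-membered carbon ring with two carbon-carbon double bonds and one saturated ring carbon that carries a silyl group and a hydrogen. By the labels of the drawing, the ring runs C3, C4, C2, C9, C8 and back to C3; C3 is the saturated carbon, and C4-C2 and C9-C8 are the double bonds of the reactants. The methoxycarbonyloxy member and the methoxy member share their bond changes: Si5-C4 forms and Si5-C3 breaks in the same step. In the ring, C4-C2 drops to a single bond, C9-C8 drops to a single bond, C2-C9 rises to a double bond and C3-C8 rises to a double bond. The one group that differs stands on C4, the atom that gains the bond to silicon, and C4 is the ring neighbour of C3, the atom that loses it. In the methoxycarbonyloxy member, the oxygen on C4 is bonded to a carbonyl carbon that bears a methoxy group; in the methoxy member, the oxygen on C4 is bonded to a methyl carbon. Each product is again a cyclopentadiene, with C4 now saturated and carrying both the silyl group and the oxygen substituent, and with C3 keeping its hydrogen.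

The two barriers have one kind of zero: the reactant at its lowest located minimum; all barriers here are electronic energies in the gas phase; a gap is called only where it is larger than 1.0 kcal/mol; the geometries come from B3LYP-D3(BJ)/def2-SVP for both levels. At B3LYP/def2-SVP the barrier is 17.5 kcal/mol for the methoxycarbonyloxy member and 21.9 kcal/mol for the methoxy member: the methoxycarbonyloxy member has the lower one, by 4.4 kcal/mol. The barriers at B3LYP-D3(BJ)/def2-SVP are 16.5 kcal/mol for the methoxycarbonyloxy member and 20.9 kcal/mol for the methoxy member, a gap of 4.4 kcal/mol with the methoxycarbonyloxy member as the lower. Going from B3LYP/def2-SVP to B3LYP-D3(BJ)/def2-SVP, the barrier of the methoxycarbonyloxy member moves by -1.0 kcal/mol, that of the methoxy member by -1.0 kcal/mol: taken as the methoxy member's barrier less the methoxycarbonyloxy member's, the gap is +4.4 kcal/mol before the change and after, no move to the tenth. With 132 pairs of 107 reactions of this class counted, a gap moves by 0.4 kcal/mol in the median where a barrier moves by 0.8 kcal/mol (sizes alone), and by 0.6 kcal/mol or less in eight pairs of ten; 102 of the pairs have a gap that is called at B3LYP/def2-SVP: at B3LYP-D3(BJ)/def2-SVP the order is kept in 94 of these, turned round in none and too close to call in 8; this pair is one of those counted. When a further pair of the class is taken up, the gap at B3LYP-D3(BJ)/def2-SVP is estimated as the gap at B3LYP/def2-SVP, plus or minus 0.6 kcal/mol in eight cases of ten; the barriers themselves move at least twice as far: 0.8 kcal/mol in the median against 0.4 kcal/mol; these numbers leave aside how near either level comes to the truth. Worked on this pair: a move of 0.0 kcal/mol, within the 0.6 kcal/mol that eight of ten keep; the methoxycarbonyloxy member has the lower barrier at B3LYP/def2-SVP and at B3LYP-D3(BJ)/def2-SVP alike: the order holds.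

How often such an estimate holds was counted on some computed cases of the class; for further cases it may hold less often.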